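The bonds to be made and broken are read from the reaction as drawn, `CCC[C:2]#[N+:5][N-:3]/[C:9](C1CC1)=[N:1]/C>>CCC[c:2]1[n:5][n:3][c:9](C2CC2)[n:1]1C`: C2-N1 forms, and no bond breaks. C2 carries the propyl chain and is triply bonded to the positively charged N5. N5 is joined to the negatively charged N3, N3 is joined to C9, which bears the cyclopropyl group, and C9 is doubly bonded to N1, which bears the methyl group. The chain of C2, N5, N3, C9 and N1 has C2 and N1 as its two ends, so the new bond closes a five-membered ring. In the drawn product C2-N5 drops to a double bond, N3-C9 rises to a double bond and C9-N1 drops to a single bond. As drawn, from left to right, this step is a ring closure of an N-imidoyl nitrile imine to a 4H-1,2,4-triazole.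

The saddle point of this step and the minima on both sides were optimised at B3LYP-D3(BJ)/def2-SVP, and each of the other levels here is a single point on those geometries. How high is this saddle point above the reactant, and how far does that number differ from level to level? What does each level give for the reaction energy? The level is B3LYP-D3(BJ)/def2-SVP in the gas phase, the energies are given in electronic energy and a barrier is counted from the reactant at its lowest located minimum, unless something else is named. Closure of C2-N1 faces a barrier of 5.5 kcal/mol at B3LYP-D3(BJ)/def2-SVP in the gas phase, in electronic energy, above the reactant at its lowest located minimum.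

Two of the single points use a basis set other than that of the optimisation. The first of them gives the closure a barrier of 5.6 kcal/mol at B3LYP/6-31G(d)//B3LYP-D3(BJ)/def2-SVP in the gas phase, in electronic energy, above the reactant at its lowest located minimum. The second assigns this saddle point a barrier of 6.0 kcal/mol at M06-2X/6-31G(d)//B3LYP-D3(BJ)/def2-SVP in the gas phase, in electronic energy, above the reactant at its lowest located minimum. The remaining two single points keep the basis set of the optimisation. One of them gives a barrier of 5.6 kcal/mol at PBE0-D3(BJ)/def2-SVP//B3LYP-D3(BJ)/def2-SVP in the gas phase, in electronic energy, above the reactant at its lowest located minimum. The other gives a barrier of 5.5 kcal/mol at ωB97X-D/def2-SVP//B3LYP-D3(BJ)/def2-SVP in the gas phase, in electronic energy, above the reactant at its lowest located minimum.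

Now the reaction energies, from the open-chain reactant to the ring `CCCc1nnc(C2CC2)n1C`. The level of the optimisation returns a -54.1 kcal/mol reaction energy at B3LYP-D3(BJ)/def2-SVP in the gas phase, in electronic energy, between the reactant and the product, each at its lowest located minimum. The single points with the other basis set give a -54.6 kcal/mol reaction energy at B3LYP/6-31G(d)//B3LYP-D3(BJ)/def2-SVP in the gas phase, in electronic energy, between the reactant and the product, each at its lowest located minimum and a -61.0 kcal/mol reaction energy at M06-2X/6-31G(d)//B3LYP-D3(BJ)/def2-SVP in the gas phase, in electronic energy, between the reactant and the product, each at its lowest located minimum. Those with the basis set of the optimisation give a -59.8 kcal/mol reaction energy at PBE0-D3(BJ)/def2-SVP//B3LYP-D3(BJ)/def2-SVP in the gas phase, in electronic energy, between the reactant and the product, each at its lowest located minimum and a -61.7 kcal/mol reaction energy at ωB97X-D/def2-SVP//B3LYP-D3(BJ)/def2-SVP in the gas phase, in electronic energy, between the reactant and the product, each at its lowest located minimum.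

What remains is the size of each shift in the barrier, taken in the same order of levels. Set against B3LYP-D3(BJ)/def2-SVP, B3LYP/6-31G(d)//B3LYP-D3(BJ)/def2-SVP moves the barrier, counted from the reactant at its lowest located minimum, by 0.1 kcal/mol: the two values count as about the same; both barriers are in electronic energy in the gas phase. Set against B3LYP-D3(BJ)/def2-SVP, M06-2X/6-31G(d)//B3LYP-D3(BJ)/def2-SVP moves the barrier, counted from the reactant at its lowest located minimum, by 0.5 kcal/mol: the two values count as about the same; both barriers are in electronic energy in the gas phase. The two levels that keep the basis set of the optimisation come next. Set against B3LYP-D3(BJ)/def2-SVP, PBE0-D3(BJ)/def2-SVP//B3LYP-D3(BJ)/def2-SVP moves the barrier, counted from the reactant at its lowest located minimum, by 0.1 kcal/mol: the two values count as about the same; both barriers are in electronic energy in the gas phase. Set against B3LYP-D3(BJ)/def2-SVP, ωB97X-D/def2-SVP//B3LYP-D3(BJ)/def2-SVP moves the barrier, counted from the reactant at its lowest located minimum, by 0.0 kcal/mol: the two values count as about the same; both barriers are in electronic energy in the gas phase.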